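What can be read off the drawing before any number is asked for? The reactant is `[H]/N=[C:8](\[C:9](N)=[N:4]\N)[CH2:3]N`. C3 is a methylene carbon that carries an amino group and is bonded to C8. C8 is an imine carbon, double-bonded to a nitrogen that bears one hydrogen. Its other neighbour is C9, which carries an amino group and is double-bonded to N4, and N4 in turn carries an amino group. The product is `N=[C:8]=[C:9](N)[N:4](N)[CH2:3]N`. Set side by side, the two drawings show that C3-C8 breaks and C3-N4 forms. In the drawings C9-N4 drops to a single bond and C9-C8 rises to a double bond, so that in the product C8 stands between two double bonds. The reacting atoms C3, C8, C9 and N4 make a ring of four at the saddle point.

What would one expect from this alone? The forecaster pictured C3 bridging its old and its new partner in the four-membered ring. It reasoned that such a shift of a carbon has no helpful orbital arrangement, so the barrier should be large. The forecaster thought that the product should lie above the reactant, which would add to the barrier. It argued that the amino group on C3 could take up positive charge and would bring the barrier down somewhat. The forecaster expected the breaking bond to be stretched and largely lost in bond order, while the forming bond was expected to be only partly made.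

How long are the two bonds at the saddle point? The calculation gives 2.33 Å for C3-N4 and 2.54 Å for C3-C8 at the transition state. On the forming bond: the forecast of 1.95 Å for C3-N4 came out 0.38 Å too short. On the breaking bond: the forecast of 2.15 Å for C3-C8 came out 0.39 Å too short.

Lengths alone do not tell how much bonding is left, and a definition is needed here: by bond order is meant the Wiberg bond order in the IAO basis, by charge the IAO charge, at B3LYP-D3(BJ)/def2-SVP on the data set's geometries. The calculation then finds C3-N4 with a bond order of 0.31 at the transition state and C3-C8 with a bond order of 0.21. On how far each has come: C3-N4 has made 32% of its change in bond order, and C3-C8 has made 78% of its change in bond order. On the two changing bonds: the blind forecast that C3-C8 would be further along than C3-N4 at the transition state holds: at the transition state, C3-C8 is further along than C3-N4. What of the two bonds that stay in the ring? The calculation shows C9-C8 with a bond order of 1.44 at the transition state and C9-N4 with a bond order of 1.30. Does C3 carry positive charge there? The calculation puts -0.13 e on C3 and -0.25 e on N4. Where does the saddle point stand between the two sides? By the calculation, the two forming and breaking bonds have made 55% of their change in bond order on average, and this is a central transition state.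

Only now the question of height, and with it the question of what the energies mean: the level is B3LYP-D3/TZVP in the gas phase and the energies are given in electronic energy, unless something else is named; a barrier is counted from the reactant as the data set optimised it on its own. The RGD1 data set reports no path followed from this saddle point at a DFT level; it assigned the saddle point to this reaction with a trained classifier; the energies, at B3LYP-D3/TZVP, are the set's own, and the bond orders and charges are ours, at B3LYP-D3(BJ)/def2-SVP on the set's geometries. How high is the climb? The calculation gives an 89.0 kcal/mol barrier in electronic energy at B3LYP-D3/TZVP in the gas phase (above the reactant as the data set optimised it on its own). On the barrier: the blind forecast of 58.0 kcal/mol for the barrier in electronic energy at B3LYP-D3/TZVP in the gas phase (above the reactant as the data set optimised it on its own) came out 31.0 kcal/mol too low. How do the two sides compare? The calculation gives a 41.0 kcal/mol reaction energy in electronic energy at B3LYP-D3/TZVP in the gas phase (between the molecules of the two sides, each as the data set optimised it on its own). What remains for the way back is, by the same calculation, a reverse barrier of 48.0 kcal/mol in electronic energy at B3LYP-D3/TZVP in the gas phase (above the product as the data set optimised it on its own).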